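The forecaster reasoned from `C[Si](C)(C)[CH:4]=[N+:9]=[N-:7].C/[CH:2]=[CH:8]\C=O>>C[Si](C)(C)[C@@H:4]1[N:9]=[N:7][C@H:8](C=O)[C@@H:2]1C` that the diazo carbon C4 should be the nucleophilic end of the dipole. As drawn, from left to right, this step is a 1,3-dipolar cycloaddition of a diazo compound to an alkene. Partner A is `C[Si](C)(C)[CH:4]=[N+:9]=[N-:7]`, which bears C4, N7 and N9, and partner B is `C/[CH:2]=[CH:8]\C=O`, which bears C2 and C8.

Read the drawing from the left. In partner A, C4 carries the trimethylsilyl group and one hydrogen, and it is bonded to N9, which is bonded in turn to the terminal nitrogen N7. In partner B, C2 carries the methyl group, C8 carries the aldehyde group, and these two groups are drawn cis across the C2-C8 double bond. Two bonds form, C4-C2 and N7-C8, and they close a ring of five atoms: C4, C2, C8, N7 and N9. As drawn, C2-C8 and C4-N9 each drop to a single bond. The silyl group stays on C4, the methyl group stays on C2, and the aldehyde group stays on C8. The product is `C[C@@H]1[C@H]([Si](C)(C)C)N=N[C@@H]1C=O`.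

The forecaster argued that the trimethylsilyl group would release electrons toward C4 and make that carbon more nucleophilic still. It reasoned that the aldehyde group should pull electron density out of the double bond and make the remote carbon C2 the electrophilic site. The forecaster concluded that C4-C2 should be markedly shorter at the saddle point than N7-C8, which would still be only loosely engaged. The forecaster expected the methyl group on C2 to blunt that electrophilicity a little and to raise the barrier somewhat. The forecaster expected a barrier of the kind a dipole meets with an activated acceptor, and a bit higher for the methyl group. It pictured an early transition state with long forming bonds and with the stability of the product not yet expressed.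

Start with the two molecules apart, as they go into the flask. The calculation places the HOMO of partner A at -5.9 eV at B3LYP-D3(BJ)/def2-SVP and the LUMO of partner A at -1.1 eV at B3LYP-D3(BJ)/def2-SVP. Partner B has the HOMO of partner B at -6.9 eV at B3LYP-D3(BJ)/def2-SVP and the LUMO of partner B at -1.9 eV at B3LYP-D3(BJ)/def2-SVP. The gap from the HOMO of partner B to the LUMO of partner A at B3LYP-D3(BJ)/def2-SVP, 5.8 eV, is larger than the gap from the HOMO of partner A to the LUMO of partner B at B3LYP-D3(BJ)/def2-SVP, 4.1 eV.

Now to the saddle point, the structure a chemist wants to see. There the reacting atoms form a ring of five atoms. The path is s-cis: the oxygen of the carbonyl group on C8 is on the same side of its bond to C8 as the double bond C2-C8. The optimised structure has C4-C2 measuring 2.08 Å at the transition state. The forecast of 2.22 Å for C4-C2 came out 0.14 Å too long, which counts as a hit. The other new bond stands at N7-C8 measuring 2.40 Å. The forecast of 2.60 Å for N7-C8 came out 0.20 Å too long. For scale, the finished ring has C4-C2 measuring 1.55 Å at the product end of the path and N7-C8 measuring 1.49 Å.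

Next comes the price of reaching that structure, and energies need a convention: unless something else is named, an energy here is an electronic energy at ωB97M-V/def2-TZVP on geometries from B3LYP-D3(BJ)/def2-SVP in the gas phase and a barrier is counted from the complex of the two partners. Each molecule has to be bent out of its resting shape. For partner A the bill is 21.9 kcal/mol of electronic energy to distort partner A into its transition-state shape at B3LYP-D3(BJ)/def2-SVP in the gas phase. Partner B asks for 13.0 kcal/mol of electronic energy to distort partner B into its transition-state shape at B3LYP-D3(BJ)/def2-SVP in the gas phase. The two bent molecules, once they face each other, have an electronic interaction energy of -24.9 kcal/mol between the two distorted partners at the transition state at B3LYP-D3(BJ)/def2-SVP in the gas phase. Counted from the separated molecules, the computed climb is a barrier of 9.9 kcal/mol in electronic energy above the separated molecules at B3LYP-D3(BJ)/def2-SVP in the gas phase. Counted from the complex of the two partners, the climb is a barrier of 21.0 kcal/mol in electronic energy above the complex of the two partners at ωB97M-V/def2-TZVP//B3LYP-D3(BJ)/def2-SVP in the gas phase. The blind forecast of 13.0 kcal/mol for the barrier in electronic energy above the complex of the two partners at ωB97M-V/def2-TZVP//B3LYP-D3(BJ)/def2-SVP in the gas phase came out 8.0 kcal/mol too low. Over the whole step, the calculation has a reaction energy that comes to -20.3 kcal/mol in electronic energy between the minima at the two ends of the path at ωB97M-V/def2-TZVP//B3LYP-D3(BJ)/def2-SVP in the gas phase.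

That leaves the look of the saddle point: how far along the road does it stand? By bond order is meant the Wiberg bond order in the IAO basis, by charge the IAO charge, at B3LYP-D3(BJ)/def2-SVP. The new bonds come in at a bond order of 0.48 for C4-C2 at the transition state and a bond order of 0.24 for N7-C8. Among the bonds already present in the partners, the same structure has a bond order of 1.24 for C4-N9, a bond order of 1.40 for C2-C8 and a bond order of 2.32 for N9-N7. C4-C2 has covered 49% of the way to its product bond order, and N7-C8 has covered 24% of the way to its product bond order. The path has a single stage, and along the path C4-C2 changes before N7-C8. The two forming bonds have made 37% of their change in bond order on average at the transition state. The blind forecast that the transition state would be early holds: the transition state is early.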